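Bonds to make and break in `CCOC(=O)[C:3]1=[CH:7][CH2:5][S:4](=O)(=O)[C@H:8]1C>>CCOC(=O)/[C:3]([CH:7]=[CH2:5])=[CH:8]/C.O=[S:4]=O`: C5-S4 and C8-S4 break, C5-C7 and C3-C8 each rise to a double bond, and C7-C3 drops to a single bond.

The step drawn here, read from left to right, is a cheletropic loss of sulfur dioxide from a 3-sulfolene to a diene.

Left side first: one molecule, a five-membered ring of four carbons and one sulfur. In ring order, C3 carries the ethyl ester group and is double-bonded to C7, which has one hydrogen. C7 is joined to C5, a methylene carbon, and C5 to S4. S4 carries two oxo oxygens and is also bonded to C8. C8 links back to C3 and bears one hydrogen and a methyl group, and it is drawn as a stereocentre.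

Right side: two separate molecules. One is sulfur dioxide, with S4 and its two oxygens and no bond to carbon. The other is the diene, an open chain that reads C5, C7, C3, C8, then the methyl group. Here C5 is a terminal methylene end, C7 has one hydrogen, and C3 has the ester group as its substituent. C8 is now an alkene carbon with one hydrogen and the methyl group, and its stereocentre is gone.

The two levels differ in how the energy is computed, not in the structures: the geometries are those of B3LYP-D3(BJ)/def2-SVP; electronic energies in the gas phase are used throughout; reaction energies are differences between the separate, relaxed molecules of the two sides. For this step the calculation gives a reaction energy of 3.6 kcal/mol at B3LYP/def2-SVP and of 11.5 kcal/mol at B3LYP-D3(BJ)/def2-SVP; that is a shift of +7.9 kcal/mol. Within the class, over 493 counted steps, the shift has a median of +7.6 kcal/mol, eight of ten from +6.3 kcal/mol to +10.1 kcal/mol; this step, one of those counted, lies inside that span. On a further step of the class, add 7.6 kcal/mol to its reaction energy at B3LYP/def2-SVP to estimate the one at B3LYP-D3(BJ)/def2-SVP, with a margin of 2.5 kcal/mol, that span's farthest reach from its median; the margin is on the shift between the two levels alone, not on how accurate either level is. Applied to this step, the rule turns 3.6 kcal/mol into 11.2 kcal/mol (plus 7.6 kcal/mol); the calculation at B3LYP-D3(BJ)/def2-SVP has 11.5 kcal/mol, a gap of 0.3 kcal/mol, inside the margin. B3LYP-D3(BJ)/def2-SVP puts this step's reaction energy too low: on the same geometries ωB97M-V/def2-TZVP gives +20.9 kcal/mol.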